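The forecaster's first thought on seeing `C=[CH:2][O:3][NH:7][C:8](N)=[CH2:5]` next to `C=[CH:2][CH2:5][C:8](=[NH2+])[NH:7][O-:3]` would be that a vinyl group changes its anchor. Let us put on the board what we can read ourselves. In the reactant C2 is bonded to O3, O3 to N7, N7 to C8, and C8 carries an amino group and a double bond to C5. In the product C2 sits on C5 instead. C2-C5 forms and C2-O3 breaks. C8-C5 drops to a single bond. The product is drawn with a negative formal charge on O3 and a positive one on the doubly bonded nitrogen at C8. The reacting atoms C2, O3, N7, C8 and C5 make a ring of five.

Now the forecast. The forecaster reasoned that a product with separated charges, with nothing around to screen them, should be costly. It reasoned that the transition state should therefore look like that product, with the new carbon-carbon bond advanced and the carbon-oxygen bond considerably stretched. The forecaster expected the forming bond to be the longer of the two at the saddle point. The forecaster thought that a five-membered arrangement, in which the migrating carbon holds on to two centres at once, should be demanding. It reasoned that the amino group on C8 would help by supporting the emerging positive charge, but that it could not remove the price of the charge separation. From that the forecaster guessed its barrier.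

We turn to the calculation, geometry first. The saddle point shows 1.89 Å for C2-C5 and 1.59 Å for C2-O3 at the transition state. For what comes next we need a convention: charges are IAO charges and bond orders are Wiberg bond orders in the IAO basis, at B3LYP-D3(BJ)/def2-SVP on the data set's geometries. At the two main bonds the calculation gives a C2-C5 bond order of 0.57 at the transition state and a C2-O3 bond order of 0.72. On how far each has come: C2-C5 has made 56% of its change in bond order, and C2-O3 has made 31% of its change in bond order. At the transition state, C2-O3 is less advanced than C2-C5. For the pair as a whole, the two forming and breaking bonds have made 44% of their change in bond order on average at the transition state. Around C8 the calculation gives a C8-C5 bond order of 1.27 and an N7-C8 bond order of 1.24. The charges it finds are -0.36 e on C5, 0.05 e on C2 and -0.35 e on O3.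

Then the energies, and for those we fix our terms: the level is B3LYP-D3/TZVP in the gas phase and the energies are given in electronic energy, unless something else is named; a barrier is counted from the reactant as the data set optimised it on its own. The energies are the RGD1 data set's own, at B3LYP-D3/TZVP; the set assigned the saddle point to this reaction with a trained classifier and reports no path followed from it at a DFT level; bond orders and charges are ours, at B3LYP-D3(BJ)/def2-SVP on the data set's geometries. For the forward step the calculation gives a barrier of 45.8 kcal/mol in electronic energy at B3LYP-D3/TZVP in the gas phase (above the reactant as the data set optimised it on its own). Between the two sides it gives a reaction energy of -12.5 kcal/mol in electronic energy at B3LYP-D3/TZVP in the gas phase (between the molecules of the two sides, each as the data set optimised it on its own). For the way back it gives a reverse barrier of 58.3 kcal/mol in electronic energy at B3LYP-D3/TZVP in the gas phase (above the product as the data set optimised it on its own).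

Now we go down the board, guess by guess. On the height: the blind forecast of 42.0 kcal/mol for the barrier in electronic energy at B3LYP-D3/TZVP in the gas phase (above the reactant as the data set optimised it on its own) came out 3.8 kcal/mol too low. On the forming bond: the blind forecast of 2.05 Å for C2-C5 at the transition state came out 0.16 Å too long. On the breaking bond: the forecast of 1.95 Å for C2-O3 came out 0.36 Å too long. On the look of the saddle point: the blind forecast that the transition state would be late does not hold: the transition state is central.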